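`c1ccc([CH:5]=[N+:6]=[N-:7])cc1.NC(=O)[CH:8]=[CH2:2]`

I start with the bonds. C5-C2 forms. N7-C8 forms. These are the two new bonds, and each joins one molecule to the other.

The molecules next. One is `c1ccc([CH:5]=[N+:6]=[N-:7])cc1`. C5 carries the phenyl ring and one hydrogen. It is joined to N6, and N6 is joined to N7 at the end of the chain. As drawn, N6 has the positive formal charge and N7 the negative one. The other molecule is `NC(=O)[CH:8]=[CH2:2]`. C2 is the methylene end. C8 carries the amide group.

Now the product, `NC(=O)[C@@H:8]1[N:7]=[N:6][C@H:5](c2ccccc2)[CH2:2]1`. I walk round its ring: C8, N7, N6, C5, C2, and back to C8. Five atoms. The phenyl group still stands on C5 and the amide group on C8, with C2 between these two carbons.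

What else has to change? C5-N6 drops to a single bond. C2-C8 drops to a single bond. That I read straight off the drawings.

So much for the structures. I write down my questions. Where on the path does the transition state lie? How high is the barrier? How long are the two new bonds near the start of the stretch, and how long near its end? Does the path run in one stage?

I need conventions to go on. On bonds: by bond order is meant the Wiberg bond order in the IAO basis, by charge the IAO charge. On energies: unless something else is named, an energy here is an electronic energy at B3LYP-D3(BJ)/def2-SVP in the gas phase, and a barrier is counted from the complex of the two partners.

I enter the path from the reactant end and look at the two gaps between the molecules. In the calculation, 25% into the stretch of the path in which the bonds change, the electronic energy at B3LYP-D3(BJ)/def2-SVP in the gas phase stands at 10.9 kcal/mol above the complex of the two partners; C5-C2 is 2.32 Å long (bond order 0.23), N7-C8 is 2.48 Å long (0.14).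

Next I look for the top. By the computed path, the transition state comes at 37% of the stretch of the path in which the bonds change. On its position, judged by how far the bond changes have come, the transition state is early.

Now the height. The climb comes out as a 12.6 kcal/mol barrier in electronic energy above the complex of the two partners at B3LYP-D3(BJ)/def2-SVP in the gas phase. Beside it I set the second value on the same geometry, a 14.2 kcal/mol barrier in electronic energy above the complex of the two partners at ωB97M-V/def2-TZVP//B3LYP-D3(BJ)/def2-SVP in the gas phase.

How far along does each new bond reach its midpoint? For the carbon-carbon bond, C5-C2 is half changed at 43% of the stretch of the path in which the bonds change. For the nitrogen-carbon bond, N7-C8 is half changed at 58% of that stretch.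

Is there any stop on the way? As for the shape of the profile, the path has a single stage.

I go on to the product end. The same two distances are what I look at there, now as sides of the ring. The energy is the other thing to read. Close to the end, 97% into the stretch of the path in which the bonds change, the electronic energy at B3LYP-D3(BJ)/def2-SVP in the gas phase stands at 18.8 kcal/mol below the complex of the two partners; C5-C2 is 1.57 Å long (bond order 0.96), N7-C8 is 1.63 Å long (0.87).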